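Which bonds change in the step `N=[C:5]=[NH:3].[O:1]=[CH:8][OH:6]>>N=[C:5]([NH2:3])[O:1][CH:8]=[O:6]`, and what does the calculation give for its two sides? N3-H6 and C5-O1 have to be made, and O6-H6 has to be broken. The step drawn here, read from left to right, is an addition of a carboxylic acid to a carbodiimide over a ring of six, giving the O-acylisourea. The left side holds two molecules. One is the parent carbodiimide `N=[C:5]=[NH:3]`, with C5 as its central carbon and N3 as one of its two nitrogens. The other is formic acid `[O:1]=[CH:8][OH:6]`, in which O1 is the carbonyl oxygen on C8 and O6 is the hydroxyl oxygen carrying H6. As drawn, only hydrogen sits on the nitrogens and on C8: neither molecule bears a carbon substituent. The right side holds one molecule, `N=[C:5]([NH2:3])[O:1][CH:8]=[O:6]`. N3 is an amino nitrogen there. N3-C5 and O1-C8 each drop to a single bond. C8-O6 rises to a double bond, so O6 is the carbonyl oxygen of the product, and O1 is the link between C5 and the formyl group. The class is one in which two molecules become one; energies, geometries and harmonic frequencies alike come from B3LYP-D3(BJ)/def2-SVP, gas phase; both reaction energies are differences between the separate, relaxed molecules of the two sides, product side less reactant side; each species counts as an ideal gas at 1 atm, 298.15 K. The correction of this step is +14.8 kcal/mol: its reaction energy is -19.8 kcal/mol in electronic energy and -5.0 kcal/mol in free energy. +11.8 kcal/mol is the entropy term by itself: two freely moving molecules have become one, which trades translation and rotation for vibration; the rest of the correction, +3.0 kcal/mol, is zero-point energy and thermal enthalpy. Leaving the class aside and counting all 22,021 computed steps in which two molecules become one, none larger than 28 non-hydrogen atoms, +18.1 kcal/mol is the median correction, and from +16.1 kcal/mol to +19.7 kcal/mol lie four in five; a step of an unknown class can go by this: add 18.1 kcal/mol to its electronic reaction energy, give or take 2.0 kcal/mol. That margin comes from the classes counted, most of them cycloadditions, and does not hold for every class: many steps that join two molecules add only about 15 kcal/mol. In this class by itself 49 steps are counted: a median correction of +15.1 kcal/mol, with four in five from +14.5 kcal/mol to +16.5 kcal/mol; the step told here stands inside that range. For a further step of the class: add 15.1 kcal/mol to its electronic reaction energy to obtain the one in free energy; margin 1.4 kcal/mol (how far that range reaches from its median); a margin here is on the correction alone, not on the reaction energy's own accuracy. Worked on this step, the rule by the count of molecules gives -1.7 kcal/mol; computed: -5.0 kcal/mol; 3.3 kcal/mol apart, outside the count's margin of 2.0 kcal/mol. The class's rule, worked likewise: -19.8 kcal/mol plus 15.1 kcal/mol gives -4.7 kcal/mol, 0.3 kcal/mol from the computed -5.0 kcal/mol, inside the class's margin of 1.4 kcal/mol; here the class's rule comes nearer.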